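I begin with the drawing: `c1cc([C:3]#[CH:9])co1.C[BH:4]C>>C[B:4](C)[C:3](c1ccoc1)=[CH2:9]`. The forecaster thought that the empty orbital on B4 would engage the triple bond as H4 moved across to carbon. The step drawn here, read from left to right, is a hydroboration of an alkyne by a free monomeric borane, boron and hydrogen adding to one side over four centres. Partner A is `[CH:9]#[C:3]c1ccoc1`, which bears C3 and C9, and partner B is `C[BH:4]C`, which bears B4 and H4.

I read the atoms before anything else. The furan ring has five atoms, one of them oxygen. C3 is the carbon of the triple bond that carries this ring. C9 is the terminal carbon and bears one hydrogen. B4 bears two methyl groups and H4. As drawn, C3-B4 forms, C9-H4 forms and B4-H4 breaks. C3-C9 is drawn triple on the left and double on the right. Boron ends on C3. H4 ends on C9.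

What would the saddle point look like? The forecaster reasoned that the boron-carbon contact would develop first. It reasoned that the hydrogen transfer would trail behind. B4-H4 should be only modestly stretched from its normal length. C9-H4 should still be long at that point. The forecaster concluded that the transition state would be early. It pictured something nearer an associated pair of partners than the product.

How high would the climb be? The forecaster reasoned that boron on C3 would be the less natural placement. It expected the terminal carbon to be the freer site for boron. The furan ring should give less electronic help in this placement. The two methyl groups on boron should press on C3 as well. Both effects were expected to push the barrier up. The forecaster argued that the electrophilic boron would hold the electronic part of the climb down. Bringing two molecules together at room temperature should add an entropic cost on top. From these it inferred one figure for the free-energy barrier.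

I put that aside and turn to the calculation. Unless something else is named, an energy here is a free energy (low modes after Grimme, 1 atm) at ωB97M-V/def2-TZVP on geometries from B3LYP-D3(BJ)/def2-SVP in the gas phase, and a barrier is counted from the separated molecules. In the calculation, the barrier in free energy (low modes after Grimme, 1 atm) above the separated molecules in the gas phase, always with the saddle point and the minima on both sides as optimised at B3LYP-D3(BJ)/def2-SVP, comes to 15.8 kcal/mol at B3LYP-D3(BJ)/def2-SVP, 17.2 kcal/mol at M06-2X/def2-TZVP, 15.3 kcal/mol at ωB97X-D/def2-SVP, 17.9 kcal/mol at ωB97X-D/def2-TZVP and 16.9 kcal/mol at ωB97M-V/def2-TZVP. The blind forecast of 20.0 kcal/mol for the barrier in free energy (low modes after Grimme, 1 atm) above the separated molecules at ωB97M-V/def2-TZVP//B3LYP-D3(BJ)/def2-SVP in the gas phase came out 3.1 kcal/mol too high.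

Does the medium move it? Going from the gas phase to the SMD (solvation model based on density) continuum model of acetonitrile at B3LYP-D3(BJ)/def2-SVP, in electronic energy, moves the barrier, counted from the separated molecules, by 0.2 kcal/mol, which counts as about the same. Going from the gas phase to the SMD (solvation model based on density) continuum model of toluene at B3LYP-D3(BJ)/def2-SVP, in electronic energy, moves the barrier, counted from the separated molecules, by 0.0 kcal/mol, which counts as about the same. I commit to that height and look past the top. Past the top lies the product, with a reaction energy in free energy (low modes after Grimme, 1 atm) between the separate, relaxed molecules of the two sides at ωB97M-V/def2-TZVP//B3LYP-D3(BJ)/def2-SVP in the gas phase that comes to -32.0 kcal/mol.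

Next comes the saddle point itself. The structure there carries a single imaginary frequency of 231i cm-1, and the path runs in one stage. I want the motion in that mode. Of the stretching of the three forming and breaking bonds in the imaginary mode, C3-B4 makes up 43%. Of the stretching of the three forming and breaking bonds in the imaginary mode, C9-H4 makes up 57%. Of the stretching of the three forming and breaking bonds in the imaginary mode, B4-H4 makes up 0%.

I take the bonds one at a time. The optimised structure has a C3-B4 distance of 1.91 Å at the transition state, and the path closes with a C3-B4 distance of 1.58 Å at the product end of the path.

Then C9-H4. The path closes with a C9-H4 distance of 1.09 Å. The saddle point has a C9-H4 distance of 1.98 Å at the transition state. The forecast of 1.55 Å for C9-H4 came out 0.43 Å too short.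

Now B4-H4. The path opens with a B4-H4 distance of 1.22 Å at the reactant end of the path. The saddle point holds a B4-H4 distance of 1.23 Å at the transition state. The forecast of 1.35 Å for B4-H4 came out 0.12 Å too long.

How far has each bond come? By bond order is meant the Wiberg bond order in the IAO basis, by charge the IAO charge, at B3LYP-D3(BJ)/def2-SVP. At the saddle point I count a C3-B4 bond order of 0.42 at the transition state, a C9-H4 bond order of 0.07 and a B4-H4 bond order of 0.83. The triple bond of the drawing stands with a C3-C9 bond order of 2.32. The bond order of C9-H4 at the transition state, 0.07, is smaller than that of C3-B4, 0.42. Along the path C9-H4 lags behind C3-B4.

I follow the charge next. Partner A has given up 0.24 e of charge at the transition state, and partner B has taken up 0.24 e of charge at the transition state. For boron I have a charge of 0.21 e on B4 at the reactant end of the path and a charge of 0.03 e on B4 at the transition state.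

Where does that put the saddle point on the path? C3-B4 stands at 40% of its change in bond order. C9-H4 stands at 8% of its change in bond order. B4-H4 stands at 14% of its change in bond order. The three forming and breaking bonds have made 21% of their change in bond order on average. The blind forecast that the transition state would be early holds: this is an early transition state.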